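The question is what the barrier for the breakdown of `CCC[C@H:4]1[CH2:3][C:7](=O)[O:2]1` into `C=CCCC` and `O=C=O` amounts to, given that one saddle point can be quoted as several numbers.

The reactant is a four-membered lactone. Its ring runs through C4, C3, C7 and O2. C4 bears the propyl group and one hydrogen, C3 is a methylene, C7 is the carbonyl carbon with its doubly bonded oxygen, and O2 is the ring oxygen between C7 and C4. Two bonds break, C3-C7 and C4-O2. C3-C4 rises to a double bond in the alkene, and O2-C7 rises to a double bond in carbon dioxide.

How high is the saddle point that joins these structures? How does that height change from one kind of energy to the next? What do other levels give on the same geometries, and what happens to the barrier in a continuum medium?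

What follows is electronic energy at ωB97M-V/def2-TZVP on geometries from B3LYP-D3(BJ)/def2-SVP in the gas phase wherever nothing else is named, with each barrier counted from the reactant at its lowest located minimum. On that footing the calculation arrives at a 40.5 kcal/mol barrier in electronic energy above the reactant at its lowest located minimum at ωB97M-V/def2-TZVP//B3LYP-D3(BJ)/def2-SVP in the gas phase.

Now the kinds of energy, one at a time. With the zero-point term, the step has a 37.7 kcal/mol barrier in electronic energy with zero-point energy above the reactant at its lowest located minimum at ωB97M-V/def2-TZVP//B3LYP-D3(BJ)/def2-SVP in the gas phase. The enthalpy comes next, as a 38.1 kcal/mol barrier in enthalpy above the reactant at its lowest located minimum at ωB97M-V/def2-TZVP//B3LYP-D3(BJ)/def2-SVP in the gas phase. For the free energy with harmonic modes, the step has a 37.2 kcal/mol barrier in free energy (harmonic, 1 atm) above the reactant at its lowest located minimum at ωB97M-V/def2-TZVP//B3LYP-D3(BJ)/def2-SVP in the gas phase. The treatment of the low modes then enters, and the step has a 37.3 kcal/mol barrier in free energy (low modes after Grimme, 1 atm) above the reactant at its lowest located minimum at ωB97M-V/def2-TZVP//B3LYP-D3(BJ)/def2-SVP in the gas phase.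

The standard state of a free energy for a dissolved species is the reference concentration at which each species is counted. On that footing the harmonic free energy comes to a 37.2 kcal/mol barrier in free energy (harmonic, 1 M) above the reactant at its lowest located minimum at ωB97M-V/def2-TZVP//B3LYP-D3(BJ)/def2-SVP in the gas phase. With the low modes treated as before, the step has a 37.3 kcal/mol barrier in free energy (low modes after Grimme, 1 M) above the reactant at its lowest located minimum at ωB97M-V/def2-TZVP//B3LYP-D3(BJ)/def2-SVP in the gas phase.

The same passage can be followed on the method that produced the geometries. There, going from electronic energy to electronic energy with zero-point energy at B3LYP-D3(BJ)/def2-SVP in the gas phase lowers the barrier, counted from the reactant at its lowest located minimum, by 2.8 kcal/mol. For the enthalpy, going from electronic energy to enthalpy at B3LYP-D3(BJ)/def2-SVP in the gas phase lowers the barrier, counted from the reactant at its lowest located minimum, by 2.4 kcal/mol. At its end, going from electronic energy to free energy (low modes after Grimme, 1 atm) at B3LYP-D3(BJ)/def2-SVP in the gas phase lowers the barrier, counted from the reactant at its lowest located minimum, by 3.2 kcal/mol.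

The next matter is the method behind the electronic energy. Keeping the structures of the saddle point and of the minima on both sides as B3LYP-D3(BJ)/def2-SVP gave them, the barrier in electronic energy above the reactant at its lowest located minimum in the gas phase is 36.0 kcal/mol at B3LYP-D3(BJ)/def2-SVP, 33.0 kcal/mol at B3LYP-D3(BJ)/def2-TZVP, 42.9 kcal/mol at ωB97X-D/def2-SVP and 40.5 kcal/mol at ωB97M-V/def2-TZVP. Changing the basis set alone gives this result: going from B3LYP-D3(BJ)/def2-SVP to B3LYP-D3(BJ)/def2-TZVP//B3LYP-D3(BJ)/def2-SVP, in electronic energy in the gas phase, lowers the barrier, counted from the reactant at its lowest located minimum, by 3.0 kcal/mol. Changing the functional alone, going from B3LYP-D3(BJ)/def2-SVP to ωB97X-D/def2-SVP//B3LYP-D3(BJ)/def2-SVP, in electronic energy in the gas phase, raises the barrier, counted from the reactant at its lowest located minimum, by 6.9 kcal/mol.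

Last come the continuum models of a surrounding medium. With the first of them, going from the gas phase to a conductor-like polarizable continuum model of acetonitrile at B3LYP-D3(BJ)/def2-SVP, in electronic energy, lowers the barrier, counted from the reactant at its lowest located minimum, by 2.9 kcal/mol. With a second model of the same medium, going from the gas phase to the SMD (solvation model based on density) continuum model of acetonitrile at B3LYP-D3(BJ)/def2-SVP, in electronic energy, lowers the barrier, counted from the reactant at its lowest located minimum, by 2.6 kcal/mol. For a different medium, going from the gas phase to a conductor-like polarizable continuum model of toluene at B3LYP-D3(BJ)/def2-SVP, in electronic energy, lowers the barrier, counted from the reactant at its lowest located minimum, by 1.5 kcal/mol.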